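Start with what sits on the reacting atoms in the reaction as drawn: `[BH3-:6][NH3+:4].CCCC[C:5](C)=[O:7]>>[BH2:6][NH2:4].CCCC[C@@H:5](C)[OH:7]`. On the left stands the amine borane `[BH3-:6][NH3+:4]`, whose two heavy atoms carry hydrogens and are joined to each other. Boron B6 has three hydrogens and a formal minus charge; nitrogen N4 has three hydrogens and a formal plus charge. Beside it stands the ketone `CCCC[C:5](C)=[O:7]`. Its carbonyl carbon C5 has a methyl group on one side and a straight chain of four carbons on the other, and it is double-bonded to O7, which carries nothing further. The chain atom next to C5 is a methylene carbon, and both groups on C5 are plain hydrocarbon. The step drawn here, read from left to right, is a transfer of two hydrogens from an amine borane to a carbonyl group.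

Two hydrogens do the work, and the labels mark the atoms they start on. H4 is one of the three hydrogens on N4, and H6 is one of the three on B6. Follow H4 across to the ketone: H4-N4 breaks and H4-O7 forms, so the carbonyl oxygen ends up as a hydroxyl oxygen. Now follow H6: B6-H6 breaks and H6-C5 forms, so the carbonyl carbon picks up a hydrogen. That makes two bonds that form and two that break, all in the same step, and C5-O7 drops to a single bond.

The right-hand side can be read off just as directly. The ketone has become the alcohol `CCCC[C@@H:5](C)[OH:7]`. C5 now carries the former H6, the hydroxyl group, the methyl group and the chain of four carbons. Those are four different groups, and the drawing gives this carbon one fixed hand. The amine borane has become the aminoborane `[BH2:6][NH2:4]`, in which B6 and N4 keep two hydrogens each and the formal charges are gone. The methyl group and the chain are drawn unchanged from left to right, and so are the remaining hydrogens on boron and nitrogen.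

How far have H4-O7, H6-C5, H4-N4 and B6-H6 come at the saddle point, and where does this step stand among the others of its class?

Energies are electronic, at B3LYP-D3(BJ)/def2-SVP in the gas phase, counted from the complex of the two partners; how far a bond has come means the share made of its change in Wiberg bond order between the path's two ends. This step's barrier is 13.7 kcal/mol and its reaction energy -10.4 kcal/mol. The saddle point in numbers: H4-O7 1.30 Å (bond order 0.34), H6-C5 1.41 Å (bond order 0.40), H4-N4 1.18 Å (bond order 0.55) and B6-H6 1.36 Å (bond order 0.53). The 97 steps of its class, computed alike, have a median of 38% for how far the four forming and breaking bonds have come at the saddle point, and eight of ten lie between 35% and 41%; here it is 40% on the mean: this step lies at the upper edge of that span, within a point of its end. Of these steps the half with a reaction energy of -15.3 kcal/mol or under has its saddle points at a median of 38%, the other half at 39%: within a point of each other: in this class the two halves do not part; this step is of the less downhill half. Three classes computed alike, in the order of their median reaction energies, each with that median and with the median of how far the bonds have come at its saddle points: a 1,3-dipolar cycloaddition of a nitrile sulfide to an alkyne, 205 steps: -75.4 kcal/mol, 18%; this step's class, 97 steps: -15.3 kcal/mol, 38%; a loss of carbon monoxide from a furan-2,3-dione to an alpha-oxoketene, 158 steps: +18.8 kcal/mol, 69%. A next step of this step's class has 3 points to allow for around the class's median: eight of ten or more of its steps keep within that.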